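`N#CC[N:3]=[N+:9]=[N-:2].COc1cccc(C[C:1]#[CH:8])c1>>COc1cccc(C[c:1]2[n:2][n:9][n:3](CC#N)[cH:8]2)c1`

`N#CC[N:3]=[N+:9]=[N-:2].CCOC(=O)C[C:1]#[CH:8]>>CCOC(=O)C[c:1]1[n:2][n:9][n:3](CC#N)[cH:8]1`

One class holds both reactions shown: taken from left to right as drawn, either one is a 1,3-dipolar cycloaddition of an azide to an alkyne.

The single change between the two structures is one group: a 3-methoxyphenyl group in the 3-methoxyphenyl member, an ethoxycarbonyl group in the ethoxycarbonyl member. On the left-hand side of each reaction stand two molecules. One is the same azide in both members, with its three nitrogens in the chain N3, N9, N2 and a cyanomethyl group on N3. The other is a terminal alkyne, with a triple bond between C1 and C8 and a hydrogen on C8. On the right-hand side stands one molecule, a triazole. Two bonds form, N3-C8 and N2-C1, and they close a five-membered ring of N3, N9, N2, C1 and C8. Neither reaction breaks a bond outright as drawn. The triple bond between C8 and C1 is gone: on the right-hand side these two atoms are ring neighbours, and N9 and N2 are ring neighbours as well. The changed group stands on neither of the atoms whose bonds change. On the left-hand side it is attached to a methylene carbon, and that methylene carbon is bonded to the alkyne atom C1. On the right-hand side the same methylene carbon joins it to the ring atom C1. In the 3-methoxyphenyl member the methylene carbon holds a carbon of the benzene ring, in the ethoxycarbonyl member the carbonyl carbon of the ester.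

The four numbers rest on the structures optimised at B3LYP-D3(BJ)/def2-SVP; neither the kind of energy nor the medium changes: each number is an electronic reaction energy in the gas phase; one definition serves both members: right-hand side less left-hand side, taken between the separate, relaxed molecules of the two sides; lower means more negative or less positive, and a lower member is named only where the two differ by more than 1.0 kcal/mol.

For the reaction energy at B3LYP/def2-SVP the calculation returns -69.9 kcal/mol for the 3-methoxyphenyl member and -72.0 kcal/mol for the ethoxycarbonyl member; the two differ by 2.1 kcal/mol, with the ethoxycarbonyl member the lower.

The reaction energies at B3LYP-D3(BJ)/def2-SVP are -75.6 kcal/mol (the 3-methoxyphenyl member) and -77.5 kcal/mol (the ethoxycarbonyl member): the ethoxycarbonyl member is lower in reaction energy by 1.9 kcal/mol.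

The ethoxycarbonyl member's reaction energy less the 3-methoxyphenyl member's equals the energy of an exchange on paper, in which the ethoxycarbonyl member's reaction runs forwards and the 3-methoxyphenyl member's backwards.

The step from B3LYP/def2-SVP to B3LYP-D3(BJ)/def2-SVP changes the reaction energy of the 3-methoxyphenyl member by -5.7 kcal/mol and that of the ethoxycarbonyl member by -5.5 kcal/mol; the difference was -2.1 kcal/mol and becomes -1.9 kcal/mol: a change of 0.2 kcal/mol.

For 697 counted pairs from 504 reactions of the class, a pair's difference changes by a median of 0.5 kcal/mol, against 6.4 kcal/mol for a reaction energy alone, both as sizes; in eight pairs out of ten the change is 1.0 kcal/mol or less; a lower member can be named at B3LYP/def2-SVP in 446 pairs: at B3LYP-D3(BJ)/def2-SVP the same member is lower in 388, the other in 4, and the call is too close in 54; this pair was itself counted for the class.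

Given a further pair from this class, take the difference at B3LYP-D3(BJ)/def2-SVP to be its value at B3LYP/def2-SVP: within 1.0 kcal/mol of that value eight times out of ten; in 388 of the 446 ranked pairs the lower member stays the same; one reaction energy alone shifts by 6.4 kcal/mol in the median, at least double the 0.5 kcal/mol of a difference; the accuracy of either level is not what these counts test.

This pair's own difference changes by 0.2 kcal/mol between the two settings, within the rule's 1.0 kcal/mol; the ranking is the same both times: the ethoxycarbonyl member lies lower at B3LYP/def2-SVP and at B3LYP-D3(BJ)/def2-SVP.

How often such an estimate holds was counted on some computed cases of the class; for further cases it may hold less often.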